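`COC[C:8]1=[CH:6][C@@H:1](C)[O:3]1>>COC[C:8](/[CH:6]=[CH:1]/C)=[O:3]`

`CN(C)C(=O)[C:8]1=[CH:6][C@@H:1](C)[O:3]1>>CN(C)C(=O)[C:8](/[CH:6]=[CH:1]/C)=[O:3]`

Taken from left to right as drawn, the one reaction is a four-electron ring opening of a 2H-oxete and so is the other.

The two structures differ in one thing: the group on C8, which is a methoxymethyl group in the methoxymethyl member and a dimethylcarbamoyl group in the dimethylcarbamoyl member. The left-hand side of each reaction holds one molecule, with a four-membered ring made of C8, C6, C1 and O3. The right-hand side holds one open-chain molecule, a ketone with O3 as its carbonyl oxygen on C8, and with C8 joined through C6 to C1. For both members the bond changes are the same. O3-C1 breaks, and the ring is gone. O3-C8 rises to a double bond. C6-C1 rises to a double bond. C8-C6 drops to a single bond. The changed group sits directly on C8, an atom whose bonds change, on both sides of both reactions. On the left, C8 is a ring carbon; on the right, it is the ketone carbon. In the methoxymethyl member, a methylene carbon links C8 to the oxygen of the group. In the dimethylcarbamoyl member, the group's own carbonyl carbon is bonded to C8, and its nitrogen stands one atom beyond that carbon. The right-hand side of this member has carbonyl groups on two neighbouring carbons.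

What is compared throughout is the electronic reaction energy in the gas phase; a difference of 1.0 kcal/mol or less is too close to call; above that, the lower reaction energy is the more negative or less positive one; both reaction energies are defined alike: the difference between the reactant and the product, each at its lowest located minimum, with the left-hand side subtracted; the four numbers rest on the structures optimised at B3LYP-D3(BJ)/def2-SVP.

At B3LYP/def2-SVP, -28.7 kcal/mol is computed as the reaction energy of the methoxymethyl member, -27.1 kcal/mol as that of the dimethylcarbamoyl member; the difference comes to 1.6 kcal/mol, and the lower value belongs to the methoxymethyl member.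

The methoxymethyl member's reaction energy at B3LYP-D3(BJ)/def2-SVP amounts to -29.3 kcal/mol, the dimethylcarbamoyl member's to -27.5 kcal/mol; the difference comes to 1.8 kcal/mol, and the lower value belongs to the methoxymethyl member.

The dimethylcarbamoyl member's reaction energy less the methoxymethyl member's equals the energy of an exchange on paper, in which the dimethylcarbamoyl member's reaction runs forwards and the methoxymethyl member's backwards.

Between B3LYP/def2-SVP and B3LYP-D3(BJ)/def2-SVP the shifts in reaction energy are -0.6 kcal/mol for the methoxymethyl member, -0.4 kcal/mol for the dimethylcarbamoyl member: the difference goes from +1.6 kcal/mol to +1.8 kcal/mol, a change of 0.2 kcal/mol.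

From 264 reactions of this class 368 pairs were formed and counted: a pair's difference changes by a median of 0.3 kcal/mol, against 0.6 kcal/mol for a reaction energy alone, both as sizes; in eight pairs out of ten the change is 0.6 kcal/mol or less; a lower member can be named at B3LYP/def2-SVP in 310 pairs: at B3LYP-D3(BJ)/def2-SVP the same member is lower in 297, the other in none, and the call is too close in 13; this pair was itself counted.

On a further pair from this class, carry the difference at B3LYP/def2-SVP over unchanged; eight times out of ten the difference at B3LYP-D3(BJ)/def2-SVP lies within 0.6 kcal/mol of that; the lower member stays the lower in 297 of 310 pairs that can be ranked; the 0.3 kcal/mol of a difference compares with 0.6 kcal/mol for a reaction energy on its own: at least double; the accuracy of either level is not what these counts test.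

This pair: a change of 0.2 kcal/mol in the difference, within the 0.6 kcal/mol that covers eight pairs in ten; at B3LYP/def2-SVP as at B3LYP-D3(BJ)/def2-SVP, the lower reaction energy belongs to the methoxymethyl member.

How often such an estimate holds was counted on some computed cases of the class; for further cases it may hold less often.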